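What the forecaster had in front of it was the drawn structures, the bonds that change, the level, the medium and the question; what it lacked was any number from the calculation. The step drawn here, read from left to right, is an addition of a singlet carbene to an alkyne (a cyclopropene forms). Partner A is `[Cl:8][C:7][Cl:4]`, which bears Cl4, C7 and Cl8, and partner B is `[CH:6]#[C:1]C1OCCO1`, which bears C1 and C6. Partner B holds a five-membered ring with two oxygen atoms. That ring hangs on C1, while C6 is the terminal carbon and keeps its hydrogen. C7 carries both chlorine atoms, in partner A and in the product alike. Two bonds must form, C7-C6 and C7-C1, and C6-C1, triple as drawn in partner B, is drawn double in the product. The product holds a three-membered ring. Its members are C1, C6 and C7.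

From these structures the forecaster reasoned that partner A would act as an electrophile and that the step would depend on how readily the triple bond gave up electrons. It reasoned that a triple bond would be a poorer donor than a double bond. The forecaster judged that the substituent on C1 would weaken that donor strength slightly through the pull of its two oxygens. It reasoned that the chlorines on C7 would temper the carbene and add to the barrier. The forecaster concluded that the barrier should exceed that of the same carbene adding to a simple double bond.

The forecaster expected an early transition state because the step should release a great deal of energy and the carbene should be very reactive. It expected both new bonds to be still stretched at that point, with C7 closer to C6 than to C1. It reasoned that the substituent on C1 would send the carbene toward the unsubstituted end.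

The optimised saddle point has a single imaginary frequency of 258i cm-1. Between the carbene carbon and the terminal carbon it shows C7-C6 measuring 2.21 Å at the transition state. The forecast of 2.20 Å for C7-C6 came out 0.01 Å too short, which counts as a hit. On the substituted side the same structure has C7-C1 measuring 2.66 Å. The forecast of 2.50 Å for C7-C1 came out 0.16 Å too short. The path ends with C7-C6 measuring 1.46 Å at the product end of the path and C7-C1 measuring 1.46 Å. For the motion across the saddle point, C7-C6 makes up 81% of the stretching of the two forming bonds in the imaginary mode, and C7-C1 makes up 19% of the stretching of the two forming bonds in the imaginary mode.

The next question is how far the bonds have come. By bond order is meant the Wiberg bond order in the IAO basis, by charge the IAO charge, at B3LYP-D3(BJ)/def2-SVP. The saddle point carries C7-C6 with a bond order of 0.26 at the transition state and C7-C1 with a bond order of 0.21, beside C6-C1 with a bond order of 2.61. In terms of progress, C7-C6 has covered 24% of the way to its product bond order, and C7-C1 has covered 19% of the way to its product bond order. The two forming bonds have made 22% of their change in bond order on average, and the step has a synchronicity of 0.88 at the transition state. The blind forecast that the transition state would be early holds: this is an early transition state.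

Between the partners, partner B has given up 0.12 e of charge at the transition state, and partner A has taken up 0.12 e of charge at the transition state. For the isolated molecules the calculation places the HOMO of partner B at -7.3 eV at B3LYP-D3(BJ)/def2-SVP and the LUMO of partner A at -3.4 eV at B3LYP-D3(BJ)/def2-SVP. The gap from the HOMO of partner B to the LUMO of partner A at B3LYP-D3(BJ)/def2-SVP, 3.9 eV, is smaller than the gap from the HOMO of partner A to the LUMO of partner B at B3LYP-D3(BJ)/def2-SVP, 7.7 eV.

That leaves the energy of the step. The level is ωB97M-V/def2-TZVP//B3LYP-D3(BJ)/def2-SVP in the gas phase and the energies are given in free energy (harmonic, 1 M), unless something else is named; a barrier is counted from the complex of the two partners. From one end of the path to the other the calculation has a reaction energy in free energy (harmonic, 1 M) between the minima at the two ends of the path at ωB97M-V/def2-TZVP//B3LYP-D3(BJ)/def2-SVP in the gas phase that comes to -57.9 kcal/mol. For the climb itself, with the saddle point and the minima on both sides kept as optimised at B3LYP-D3(BJ)/def2-SVP, the barrier in free energy (harmonic, 1 M) above the complex of the two partners in the gas phase comes to 3.5 kcal/mol at B3LYP-D3(BJ)/def2-SVP, 2.3 kcal/mol at PBE0-D3(BJ)/def2-SVP, 6.0 kcal/mol at ωB97X-D/6-311+G(d,p), 6.8 kcal/mol at ωB97X-D/def2-TZVP and 6.7 kcal/mol at ωB97M-V/def2-TZVP. The blind forecast of 12.0 kcal/mol for the barrier in free energy (harmonic, 1 M) above the complex of the two partners at ωB97M-V/def2-TZVP//B3LYP-D3(BJ)/def2-SVP in the gas phase came out 5.3 kcal/mol too high.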